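`CC[N-:3]/[N+:2](C)=[N:7]/C.CO[C:5]#[CH:9]`

Which bonds have to be made, and which change, at N3, N2, N7, C5 and C9 in `CC[N-:3]/[N+:2](C)=[N:7]/C.CO[C:5]#[CH:9]>>CC[N:3]1[N:2](C)[N:7](C)[CH:9]=[C:5]1OC`?

The step drawn here, read from left to right, is a 1,3-dipolar cycloaddition of an azimine to an alkyne.

What is the azimine? `CC[N-:3]/[N+:2](C)=[N:7]/C` is an open chain of three nitrogen atoms, N3, N2 and N7. N3 carries an ethyl group and the formal negative charge. N2, the middle atom, carries a methyl group and the formal positive charge. N7 carries a methyl group and is joined to N2 by a double bond. The molecule as a whole is neutral.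

What is its partner? `CO[C:5]#[CH:9]` is an alkyne whose triple bond is C9-C5. C5 carries a methoxy group, bonded through its oxygen, and C9 carries one hydrogen.

Which bonds are new? Two bonds form, one at each end of the nitrogen chain. N7-C9 forms at the carbon bearing the hydrogen, and N3-C5 forms at the carbon bearing the methoxy group. At the saddle point, the reacting atoms form a ring of five atoms.

What happens to the bonds already present? No bond breaks: every pair of atoms bonded in the reactants is still bonded in the product. N7-N2 drops to a single bond. C9-C5 is drawn triple in the alkyne and double in the product. N3-N2 is drawn single on both sides of the arrow.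

What is new in the product? `CC[N:3]1[N:2](C)[N:7](C)[CH:9]=[C:5]1OC` is a five-membered ring closed by the two new bonds, and its atoms carry no formal charges. N3 now has the ethyl group and two ring bonds, and N7 has its methyl group and two ring bonds.

Electronic energies in the gas phase, barriers from the separated molecules; both levels on geometries from B3LYP-D3(BJ)/def2-SVP.

This step's barrier is 22.3 kcal/mol at B3LYP/def2-SVP and 13.5 kcal/mol at B3LYP-D3(BJ)/def2-SVP: it moves by -8.8 kcal/mol.

Its class, 255 steps computed alike, has a median of -8.8 kcal/mol for that change, with eight of ten from -10.2 kcal/mol to -7.4 kcal/mol: this step lies inside that span.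

A next step of this class computed alike: its barrier at B3LYP/def2-SVP plus the class's median, give or take 1.4 kcal/mol, is what to expect at B3LYP-D3(BJ)/def2-SVP: it held in eight of ten or more of these steps.

For this step too the sum came within the allowance: 13.5 kcal/mol, 0.0 kcal/mol from its barrier at B3LYP-D3(BJ)/def2-SVP.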